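Student: Looking at `C[C:7]1=[CH:8][C:2](=O)[C@@:5]1(C)CC#N>>C/[C:7]([CH:8]=[C:2]=O)=[C:5](\C)CC#N`, how high is the barrier, and where on the path does the transition state lie?

Tutor: Let us read the drawing before any energy comes in. The ring as drawn has four atoms. In the reactant those atoms are C2, C5, C7 and C8. C2 is the carbonyl carbon, and its oxygen stays on it from left to right. C5 is quaternary: besides its two ring bonds it carries a methyl group and a cyanomethyl group. The cyano group is therefore separated from C5 by one methylene carbon. C7, the other neighbour of C5, carries a methyl group and is double-bonded to C8. C8 carries one hydrogen and closes the ring by its bond to C2.

Now compare the two sides. Only one bond breaks as drawn, and that is C2-C5. C2-C8 rises to a double bond, so C2 ends up between two double bonds, one to C8 and one to oxygen. C7-C5 also rises to a double bond, and C8-C7 drops to a single bond. The methyl and cyanomethyl groups stay on C5, and the methyl group stays on C7.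

As drawn, from left to right, this step is an electrocyclic ring opening of a cyclobutenone to a vinylketene.

What would one expect from these structures alone? The forecaster reasoned that the stretching of the ring bond, the turning of the groups on C5 and the shift of the double bonds would all belong to one concerted motion. It concluded that a single transition state should carry the whole change. The forecaster argued that opening the small ring would gain energy, and that losing the enone conjugation and forming the cumulene would cost some. That balance should leave the reaction close to thermoneutral. The forecaster inferred that the transition state would then sit roughly midway, which would make it central. The forecaster assumed that the barrier should stay close to that of the parent ring, which would need heating but no catalyst. It reasoned that the cyano group would be too remote from the breaking bond to matter much, and that the other groups should shift the barrier only slightly.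

Now we follow the path itself, from the reactant end toward the product end. Two conventions come first. What follows is electronic energy at B3LYP-D3(BJ)/def2-SVP in the gas phase wherever nothing else is named, with each barrier counted from the minimum at the reactant end of the path. Charges are IAO charges and bond orders are Wiberg bond orders in the IAO basis.

The bond to watch is C2-C5, the one bond that breaks. At 2% of the stretch of the path in which the bonds change the electronic energy at B3LYP-D3(BJ)/def2-SVP in the gas phase is 12.7 kcal/mol above the minimum at the reactant end of the path, with C2-C5 at 1.66 Å (bond order 0.84).

How far along the stretch does this ring bond get through its change? C2-C5 reaches half of its change at 48% of the stretch of the path in which the bonds change.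

And where is the top of the climb? The transition state lies at 55% of that stretch. Now the ring bond once more: at 55% of the stretch of the path in which the bonds change the electronic energy at B3LYP-D3(BJ)/def2-SVP in the gas phase is 29.1 kcal/mol above the minimum at the reactant end of the path, with C2-C5 at 2.15 Å (bond order 0.38). At 55% of that stretch the path is not yet at its end: the energy there lies 25.3 kcal/mol above the minimum at the product end of the path. The calculation gives a reaction energy of 3.8 kcal/mol in electronic energy between the minima at the two ends of the path at B3LYP-D3(BJ)/def2-SVP in the gas phase.

How high is the saddle point, then? Its height comes out as a 29.1 kcal/mol barrier in electronic energy above the minimum at the reactant end of the path at B3LYP-D3(BJ)/def2-SVP in the gas phase, alongside a 32.5 kcal/mol barrier in electronic energy above the minimum at the reactant end of the path at ωB97M-V/def2-TZVP//B3LYP-D3(BJ)/def2-SVP in the gas phase.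

On the height of the climb, the blind forecast of 31.0 kcal/mol for the barrier in electronic energy above the minimum at the reactant end of the path at B3LYP-D3(BJ)/def2-SVP in the gas phase lies 1.9 kcal/mol over the calculated value and counts as a hit.

The blind forecast that the transition state would be central does not hold: judged by how far the bond changes have come, the transition state is late.

And what of the course of the bonds along the path? The forecast that the path would run in one stage holds: along the path the bonds change in one stage.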